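`C/[N+:1]([CH2-:7])=[CH:6]/C#N.C1CC1[CH:3]=[CH2:8]`

The bonds to be made and changed lie among the labelled atoms N1, C3, C6, C7 and C8 of the reaction `C/[N+:1]([CH2-:7])=[CH:6]/C#N.C1CC1[CH:3]=[CH2:8]>>C[N:1]1[CH2:7][CH2:8][C@H:3](C2CC2)[C@@H:6]1C#N`. The step drawn here, read from left to right, is a 1,3-dipolar cycloaddition of an azomethine ylide to an alkene. The azomethine ylide is an open chain of three reacting atoms, C7, N1 and C6, and is neutral overall. N1 carries the formal positive charge and a methyl group; it is joined to C7 by a single bond and to C6 by a double bond. C7 is a methylene end with the formal negative charge. C6 bears one hydrogen and the cyano group, and across the double bond to N1 that cyano group is drawn on the same side as C7 and opposite the methyl group. The alkene has a terminal double bond between C3 and C8. C8 is a methylene end with no substituent, while C3 bears one hydrogen and a cyclopropyl group. Two bonds form, C6-C3 and C7-C8, and each joins one end of the ylide to one end of the alkene: the cyano-bearing C6 goes to the cyclopropyl-bearing C3, and the methylene end C7 goes to the methylene end C8. C3-C8 and N1-C6 each drop to a single bond in the same step. The product is neutral, with no formal charges, and holds a new five-membered ring with one nitrogen; C3 and C6 are now adjacent stereocentres, each drawn with a defined configuration. Counted from the complex of the two partners: electronic energies, gas phase, geometries from B3LYP-D3(BJ)/def2-SVP throughout. At B3LYP-D3(BJ)/def2-SVP the saddle point lies 0.5 kcal/mol below the separated molecules and above the complex to which they first bind, 7.0 kcal/mol below them: the barriers here count from that complex. Keep basis-set superposition in mind: with a double-zeta basis, partners that sit close use each other's basis functions, so the complex and the saddle point both come out a few kcal/mol too low relative to the separated molecules. Between B3LYP-D3(BJ)/def2-SVP and B3LYP-D3(BJ)/def2-TZVP this step's barrier moves by +1.8 kcal/mol: from 6.5 kcal/mol to 8.3 kcal/mol. Of its class 308 steps are computed alike: for them that move has a median of +1.4 kcal/mol, and eight of ten lie between +0.8 kcal/mol and +1.9 kcal/mol: this step lies inside that span. In eight of ten or more of these steps the class's median, added to the barrier at B3LYP-D3(BJ)/def2-SVP, gave the barrier at B3LYP-D3(BJ)/def2-TZVP to within 0.6 kcal/mol: on a next step of the class computed alike allow for that much. For this step the sum is 7.9 kcal/mol and the barrier at B3LYP-D3(BJ)/def2-TZVP 8.3 kcal/mol: 0.4 kcal/mol apart, within the allowance; taken as it is, the barrier at B3LYP-D3(BJ)/def2-SVP misses that at B3LYP-D3(BJ)/def2-TZVP by 1.8 kcal/mol; this step is itself among the 308 steps counted.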